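`CCC(=O)[C:6]1=[C:2](Cl)[CH2:9][N:5]=[N:8][CH2:3]1>>CCC(=O)[C:6]([C:2](Cl)=[CH2:9])=[CH2:3].[N:5]#[N:8]`

`C[Si](C)(C)[C:6]1=[C:2](Cl)[CH2:9][N:5]=[N:8][CH2:3]1>>C[Si](C)(C)[C:6]([C:2](Cl)=[CH2:9])=[CH2:3].[N:5]#[N:8]`

As drawn, from left to right, either reaction is a retro-Diels-Alder loss of dinitrogen from a 3,6-dihydropyridazine to a diene.

The single change between the two structures lies on C6: the propanoyl member carries a propanoyl group there, bonded through its carbonyl carbon, and the trimethylsilyl member carries a trimethylsilyl group, bonded through silicon. The two reactants are otherwise drawn alike. Each is a six-membered ring of four carbons and two nitrogens, with one double bond between the nitrogens and another between two ring carbons. Going round the ring from C6, the atoms are C2, which bears chlorine, the methylene carbon C9, then N5, N8 and the methylene carbon C3, which is bonded back to C6. In both reactions C9-N5 breaks and C3-N8 breaks, and no new connection between atoms is drawn. C9-C2 rises to a double bond, C6-C3 rises to a double bond, and C2-C6 drops to a single bond. N8-N5 becomes the triple bond of dinitrogen. C6 keeps all its neighbours, and it stands next to C3, one of the two carbons that give up a bond to nitrogen. The products are dinitrogen and an open-chain diene that bears chlorine on C2 and the varied group on C6.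

The geometries come from the gas phase for both media; either member's barrier starts from the reactant at its lowest located minimum; all barriers here are electronic energies from one level, B3LYP-D3(BJ)/def2-SVP; gaps of 1.0 kcal/mol or less are left uncalled. The propanoyl member comes to a barrier of 12.2 kcal/mol in the gas phase, the trimethylsilyl member to one of 10.8 kcal/mol, a gap of 1.4 kcal/mol with the trimethylsilyl member as the lower. The barriers in a conductor-like polarizable continuum model of toluene are 13.1 kcal/mol for the propanoyl member and 11.9 kcal/mol for the trimethylsilyl member: the two lie 1.2 kcal/mol apart, and the trimethylsilyl member has the lower barrier. Between the gas phase and the conductor-like model of toluene the two barriers move by +0.9 kcal/mol (the propanoyl member) and +1.1 kcal/mol (the trimethylsilyl member); taken as the trimethylsilyl member's barrier less the propanoyl member's, the gap is -1.4 kcal/mol in the gas phase and -1.2 kcal/mol in the conductor-like model of toluene, a move of 0.2 kcal/mol. For the 315 pairs counted in this class, which 253 reactions make up, the same change of medium moves a barrier by 1.1 kcal/mol in the median and a pair's gap by 0.2 kcal/mol, sizes without sign; eight of ten gaps move by 0.4 kcal/mol or less; where the gap is called in the gas phase, in 144 pairs, the order holds in the conductor-like model of toluene in 127, turns in none and is too close to call in 17; this pair is one of those counted. Where a further pair of the class comes in, carry the gap over from the gas phase to the conductor-like model of toluene unchanged and allow 0.4 kcal/mol, which covers eight cases of ten; a single barrier is another matter: its median move, 1.1 kcal/mol, is at least twice the gap's, 0.2 kcal/mol; what is counted is how the change of medium carries through a pair, not the error of the continuum model. For this pair the gap's move is 0.2 kcal/mol: within the 0.4 kcal/mol of eight in ten; and the order stands: the lower barrier is the trimethylsilyl member's in the gas phase and in the conductor-like model of toluene.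

How often such an estimate holds was counted on some computed cases of the class; for further cases it may hold less often.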